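Notes to self on a dihydrogen addition, forecast against calculation. What the forecaster could see: the two reactants `[H]/[N:7]=[C:5](/ON)[C:2](C=C)=[O:6]` and `[H][H]`, the single product `C=C/[C:2]([OH:6])=[C:5](\ON)[NH2:7]`, the list of bonds that change, and the level and medium. What it saw nothing of: any length, bond order, charge or energy of the calculation.

What the drawings alone say. N7 is doubly bonded to C5, C5 is singly bonded to C2, and C2 is doubly bonded to O6, so these four atoms make a chain with a heteroatom at each tip. C2 also carries a vinyl group, and C5 carries an oxygen that bears an amino group. In the product each tip has one hydrogen from the dihydrogen molecule. N7-Ha forms. O6-Hb forms. Hb-Ha breaks. C2-O6 drops to a single bond, C5-N7 drops to a single bond, and C5-C2 rises to a double bond. The reacting atoms N7, C5, C2, O6, Hb and Ha form a ring of six atoms at the transition state.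

Now the forecast. The forecaster pictured one cyclic event in which the dihydrogen bond and the two pi bonds would rearrange as a set of six electrons. The forecaster reasoned that splitting a strong, nonpolar bond between two hydrogens should be costly whatever the ring looks like. It reasoned that the two unlike heteroatom tips would polarise the transfer, and that this should take something off the cost compared with an all-carbon diene. The forecaster thought the vinyl group and the substituent on C5 would soften the transition state somewhat. On geometry, the forecaster expected Hb-Ha to be stretched beyond its equilibrium length, and it expected O6-Hb to be still long. The forecaster judged that the product would not be the best tautomer available, so that the energy released should be moderate. The forecaster concluded that bond making and bond breaking would both be about equally advanced, and that the transition state should therefore be central.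

The RGD1 data set reports no path followed from this saddle point at a DFT level; it assigned the saddle point to this reaction with a trained classifier. The saddle point and the energies are the set's: electronic energies at B3LYP-D3/TZVP in the gas phase, each side as the set optimised it, each molecule on its own. Ours, at B3LYP-D3(BJ)/def2-SVP on the set's geometries, are the bond orders (Wiberg, IAO basis) and the IAO charges.

Geometry of the six-membered ring comes next in my notes: the saddle point has 1.50 Å for N7-Ha and 1.28 Å for O6-Hb and 1.01 Å for Hb-Ha at the transition state. For the two new bonds the calculation gives a bond order of 0.38 for N7-Ha and a bond order of 0.43 for O6-Hb, and for the breaking one a bond order of 0.42 for Hb-Ha. In the heavy-atom chain it gives a bond order of 1.37 for C2-O6, a bond order of 1.25 for C5-C2 and a bond order of 1.44 for C5-N7. On how polarised the two hydrogens are, the calculation gives a charge of 0.15 e on Hb and a charge of -0.01 e on Ha. On the shares of change: the three forming and breaking bonds have made 50% of their change in bond order on average.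

Energies. The calculation gives a barrier of 46.5 kcal/mol above the separate reactants. For the step as a whole it gives a reaction energy that comes to -21.2 kcal/mol. For the back reaction it gives a reverse barrier of 67.7 kcal/mol above the product.

Verdicts, item by item. On the breaking bond: the blind forecast of 1.02 Å for Hb-Ha at the transition state was 0.01 Å too long, which counts as a hit. On the new bond to oxygen: the forecast of 1.40 Å for O6-Hb was 0.12 Å too long, which counts as a hit. On the position of the saddle point: the blind forecast that the transition state would be central holds: the saddle point is central. On the height: the blind forecast of 38.0 kcal/mol for the barrier was 8.5 kcal/mol too low. A second calculation, at the more reliable ωB97M-V/def2-TZVP//B3LYP-D3(BJ)/def2-SVP and with each molecule at its lowest located minimum, gives this step a forward barrier of 55.6 kcal/mol.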